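The acetoxy member is `C[N:8]=[N+:2]=[N-:6].COC(=O)[C:4](OC(C)=O)=[CH2:9]>>COC(=O)[C@:4]1(OC(C)=O)[N:8](C)[N:2]=[N:6][CH2:9]1`, and the ethyl member is `C[N:8]=[N+:2]=[N-:6].CC[C:4](C(=O)OC)=[CH2:9]>>CC[C@:4]1(C(=O)OC)[N:8](C)[N:2]=[N:6][CH2:9]1`. The two reactions shown share their class: either one, taken from left to right as drawn, is a 1,3-dipolar cycloaddition of an azide to an alkene.

One group separates the two: the acetoxy member carries an acetoxy group on C4, and the ethyl member carries an ethyl group there. In the acetoxy member that group is joined to C4 through its oxygen, and in the ethyl member through a carbon. The left-hand side of each reaction holds two separate molecules, methyl azide and an alkene. The azide is the chain N8, N2, N6, with its methyl group on N8. The alkene has its double bond between C4 and the methylene end C9, and C4 also bears the methyl ester group and the changed group. The right-hand side of each reaction is one molecule, a five-membered ring of N8, N2, N6, C9 and C4. Two new bonds close that ring: N8-C4 and N6-C9. C4-C9 drops to a single bond, and N8-N2 drops to a single bond. The formal charges on N2 and N6 are gone. No bond between labelled atoms is lost outright. The changed group sits directly on C4, an atom whose bonds change, on both sides: on an alkene carbon on the left, and on a ring carbon bonded to N8 on the right.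

The four numbers rest on the structures optimised at B3LYP-D3(BJ)/def2-SVP; a reaction energy is, for both members, the difference between the separate, relaxed molecules of the two sides, left-hand side subtracted from right-hand side; gas phase and electronic energy are common to the four reaction energies; a difference of 1.0 kcal/mol or less is too close to call; above that, the lower reaction energy is the more negative or less positive one. At B3LYP-D3(BJ)/def2-SVP the acetoxy member shows a reaction energy of -31.4 kcal/mol, the ethyl member one of -26.0 kcal/mol: the acetoxy member is lower in reaction energy by 5.4 kcal/mol. The reaction energies at B3LYP-D3(BJ)/def2-TZVP are -24.0 kcal/mol (the acetoxy member) and -18.7 kcal/mol (the ethyl member): a difference of 5.3 kcal/mol, and the acetoxy member lies lower. The difference, the ethyl member's reaction energy less the acetoxy member's, is itself a reaction energy: that of a formal exchange, the ethyl member's reaction run forwards and the acetoxy member's run backwards. On going from B3LYP-D3(BJ)/def2-SVP to B3LYP-D3(BJ)/def2-TZVP the reaction energy of the acetoxy member shifts by +7.4 kcal/mol, the one of the ethyl member by +7.3 kcal/mol; that takes the difference from +5.4 kcal/mol to +5.3 kcal/mol: a change of 0.1 kcal/mol. From 505 reactions of this class 490 pairs were formed and counted: one reaction energy shifts by 6.8 kcal/mol and a pair's difference by 0.4 kcal/mol (median sizes); in eight pairs out of ten the difference changes by 0.9 kcal/mol at most; of 350 pairs with a lower member at B3LYP-D3(BJ)/def2-SVP, that member is still the lower at B3LYP-D3(BJ)/def2-TZVP in 299, the other one in 1, and the call is too close in 50; this pair was itself counted. Looking ahead to the next pair of this class, take the difference at B3LYP-D3(BJ)/def2-TZVP to be its value at B3LYP-D3(BJ)/def2-SVP: within 0.9 kcal/mol of that value eight times out of ten; in 299 of the 350 ranked pairs the lower member stays the same; for a single reaction energy the median shift is 6.8 kcal/mol, two times the difference's 0.4 kcal/mol or more; whether either level is right in itself, these counts do not say. Carried over unchanged, this pair's difference would be off by 0.1 kcal/mol, within the 0.9 kcal/mol allowed; and the acetoxy member keeps the lower reaction energy from B3LYP-D3(BJ)/def2-SVP to B3LYP-D3(BJ)/def2-TZVP.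

How often such an estimate holds was counted on some computed cases of the class; for further cases it may hold less often.

For steps of this kind the more reliable ωB97M-V/def2-TZVP puts the reaction energy about 10 kcal/mol lower than B3LYP-D3(BJ)/def2-TZVP does.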